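`C=C/[CH:7]=[N+:5](/C)[O-:2].NC(=O)[CH:4]=[CH2:9]>>C=C[C@H:7]1[N:5](C)[O:2][CH2:9][C@@H:4]1C(N)=O`

`C/[CH:7]=[N+:5](/C)[O-:2].NC(=O)[CH:4]=[CH2:9]>>C[C@@H:7]1[N:5](C)[O:2][CH2:9][C@H:4]1C(N)=O`

Each of the two reactions drawn here, read from left to right, is a 1,3-dipolar cycloaddition of a nitrone to an alkene.

The vinyl member and the methyl member share the same alkene, acrylamide, with the carbamoyl group on C4 and C9 as the methylene end. They also share the same nitrone core: C7 is double-bonded to N5, N5 carries a methyl group and the formal positive charge, and O2 is single-bonded to N5 and carries the formal negative charge. In both reactions two bonds form, C7-C4 and O2-C9. C7-N5 drops to a single bond, and C4-C9 drops to a single bond. Every atom of both partners ends up in the product, with nothing split off. The one change is the group on C7: a vinyl group in the vinyl member, a methyl group in the methyl member. That group sits directly on C7, an atom that gains a bond, and its own atoms take no part in the bond changes as drawn. The products are isoxazolidines, rings of five atoms running O2, N5, C7, C4, C9. The vinyl member's product still has the double bond of its vinyl group, and each product has the carbamoyl group on C4.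

The level B3LYP-D3(BJ)/def2-SVP and the gas phase apply to every barrier here; the geometries come from B3LYP-D3(BJ)/def2-SVP for both kinds of energy, the harmonic frequencies from the same level; gaps of 1.0 kcal/mol or less are left uncalled; the two barriers have the same kind of zero: the separated molecules; zero-point-corrected means that the zero-point energy of the harmonic vibrations is added to the electronic energy.

For the vinyl member the barrier in electronic energy is 4.7 kcal/mol, for the methyl member it is 3.2 kcal/mol, a gap of 1.5 kcal/mol with the methyl member as the lower.

The vinyl member comes to a barrier of 6.4 kcal/mol in the zero-point-corrected energy, the methyl member to one of 5.4 kcal/mol: the two lie 1.0 kcal/mol apart, too close to call.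

With the change of the kind of energy the vinyl member's barrier moves by +1.7 kcal/mol and the methyl member's by +2.2 kcal/mol; taken as the methyl member's barrier less the vinyl member's, the gap is -1.5 kcal/mol in electronic energy and -1.0 kcal/mol in the zero-point-corrected energy, a move of 0.5 kcal/mol.

Over 161 counted pairs, made of 208 reactions of this class, the median size of a barrier's move is 1.6 kcal/mol, that of a gap's move 0.2 kcal/mol; 0.4 kcal/mol or less is the move of eight gaps in ten; the order that is called in electronic energy, in 97 pairs, stands in the zero-point-corrected energy in 88, is turned round in none and is too close to call in 9; this pair is among those counted.

As for a further pair of this class, carry the gap over from electronic energy to the zero-point-corrected energy unchanged and allow 0.4 kcal/mol, which covers eight cases of ten; the barriers themselves move at least twice as far: 1.6 kcal/mol in the median against 0.2 kcal/mol; none of these numbers says how accurate the harmonic treatment is.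

The gap of this pair moves by 0.5 kcal/mol, which lies beyond the 0.4 kcal/mol that covers eight cases of ten; and the order that is called in electronic energy cannot be called in the zero-point-corrected energy.

How often such an estimate holds was counted on some computed cases of the class; for further cases it may hold less often.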